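I begin with what the forecaster had. It saw the structures, the list of bonds that change, the level and the medium. It saw nothing of the calculation's numbers. So I start from the drawing too: `CN[CH:6]=[O:5].C[CH:1](C)[NH:3]O>>CN[CH:6]([O:5][CH:1](C)C)[NH:3]O`. Partner A is `CN[CH:6]=[O:5]`, which bears O5 and C6, and partner B is `C[CH:1](C)[NH:3]O`, which bears C1 and N3.

I read the structures. C1 carries two methyl groups and is bonded to N3. N3 also carries a hydroxyl group. C6 carries a methylamino group and is double-bonded to O5. On the product side, N3-C6 forms and C1-O5 forms. C1-N3 breaks, and C6-O5 drops to a single bond. That is two bonds formed and one broken. The reacting atoms form a ring of four atoms at the transition state.

Now the forecast. The forecaster reasoned that the transfer of C1 would be the hard part. It expected a front-side substitution at C1, with no backside route open. It thought that the carbonyl would have to give up much of its double-bond character before the new N3-C6 bond paid anything back. The forecaster argued that the hydroxyl group should make N3 a poorer nucleophile. It argued too that the methylamino group should make C6 a poorer electrophile. The forecaster concluded that each of these would push the barrier upward.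

Next it turned to the lengths. The forecaster reasoned that both forming bonds would already lie within bonding distance. It expected N3-C6 to be the shorter of the two, since attack on the carbonyl carbon should be the more advanced component. It pictured C1 as still flattened and partly carbocationic. The forecaster assumed that the overall energy change would be modest. It judged that the transition state would be central, midway between complex and product.

Now I go to the calculation, and I take the geometry first. The saddle point has a single imaginary frequency of 400i cm-1. The path runs in one stage.

I commit to one bond at a time. The path ends with an N3-C6 distance of 1.45 Å at the product end of the path. The optimised structure has an N3-C6 distance of 1.52 Å at the transition state. The forecast of 1.90 Å for N3-C6 is 0.38 Å longer than the calculated value.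

The other forming bond comes next. Its final value is a C1-O5 distance of 1.44 Å at the product end of the path. The computed saddle point shows a C1-O5 distance of 2.17 Å at the transition state. The forecast of 2.00 Å for C1-O5 is 0.17 Å shorter than the calculated value.

That leaves the bond that breaks. It starts out as a C1-N3 distance of 1.47 Å at the reactant end of the path and stands as a C1-N3 distance of 2.25 Å at the transition state.

Now the energy. Unless something else is named, an energy here is an electronic energy at ωB97M-V/def2-TZVP on geometries from B3LYP-D3(BJ)/def2-SVP in the gas phase, and a barrier is counted from the complex of the two partners. The step as a whole costs a reaction energy of 13.8 kcal/mol in electronic energy between the minima at the two ends of the path at ωB97M-V/def2-TZVP//B3LYP-D3(BJ)/def2-SVP in the gas phase.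

What does it take to reach the saddle point? The electronic distortion energy of partner A at B3LYP-D3(BJ)/def2-SVP in the gas phase, 40.7 kcal/mol, is smaller than that of partner B, 79.3 kcal/mol. The 40.7 kcal/mol of electronic energy to distort partner A, the 79.3 kcal/mol of electronic energy to distort partner B and the electronic interaction energy of -55.5 kcal/mol between them add up to the barrier of 64.5 kcal/mol in electronic energy above the separated molecules at B3LYP-D3(BJ)/def2-SVP in the gas phase.

I move to the figure for this step. The calculation gives a barrier in electronic energy above the complex of the two partners at ωB97M-V/def2-TZVP//B3LYP-D3(BJ)/def2-SVP in the gas phase that comes to 75.9 kcal/mol. The blind forecast of 60.0 kcal/mol for the barrier in electronic energy above the complex of the two partners at ωB97M-V/def2-TZVP//B3LYP-D3(BJ)/def2-SVP in the gas phase lies 15.9 kcal/mol under the calculated value.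

How far has each bond come at the top of the climb? The bond orders are of Wiberg's kind, in the IAO basis and the charges are IAO charges, at B3LYP-D3(BJ)/def2-SVP. Charge moves between the partners: partner B has given up 0.31 e of charge at the transition state, and partner A has taken up 0.31 e of charge at the transition state.

I read the bonds one by one. The bond order of C1-O5 at the transition state, 0.33, is smaller than that of N3-C6, 0.86. Beside these I note a bond order of 0.36 for C1-N3 at the transition state and a bond order of 1.20 for C6-O5. N3-C6 has covered 85% of the way to its product bond order, and C1-O5 has covered 36% of the way to its product bond order. C1-N3 has covered 64% of the way to its product bond order. On average the three forming and breaking bonds stand at 62% of their change in bond order. The blind forecast that the transition state would be central does not hold: the saddle point is late.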